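Reading the drawing, `C[CH2:5][CH2:9][CH:8](C)[CH3:1]>>C[CH:5]=[CH2:9].C[CH:8]=[CH2:1].[H][H]`: the one reactant, `C[CH2:5][CH2:9][CH:8](C)[CH3:1]`, is a saturated open-chain hydrocarbon with a single branch. C8 is its branch point and bears a methyl group besides C9, C1 and one hydrogen. C5 bears a methyl group and two hydrogens, and H5 is one of those two. C9 is the methylene between C5 and C8, and C1 is itself a methyl carbon, with H1 as one of its three hydrogens.

A hydrogen-hydrogen bond forms, a carbon-carbon bond breaks, two carbon-hydrogen bonds break and two carbon-carbon single bonds become double bonds: this pattern the step shares with the other members of its class, steps that start from one molecule, all from two public data sets, all recomputed at one level.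

The class takes in which changing bonds share an atom and leaves out all else in a structure; in size the members go up to 8 non-hydrogen atoms.

Here the new hydrogen-hydrogen bond is H5-H1, and it joins a hydrogen taken from C5 to one taken from C1. C5-H5 breaks at one end of the reacting stretch and C1-H1 breaks at the other. The carbon-carbon bond that breaks is C9-C8, which links the methylene to the branch point and cuts the skeleton into two pieces of three carbons each. H5, C5, C9, C8, C1 and H1 are the reacting atoms, and at the saddle point they form a ring of six atoms.

The products are two propene molecules and molecular hydrogen, `[H][H]`. In `C=CC` the new double bond is C5-C9: C5 now bears its methyl group and one hydrogen, C9 two hydrogens. In `C=CC` the new double bond is C8-C1: C8 now bears its methyl group and one hydrogen, C1 two hydrogens.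

B3LYP-D3(BJ)/def2-SVP for energies, geometries and harmonic frequencies alike, an ideal gas at 298.15 K and 1 atm; in this class one molecule passes through the saddle point, and barriers count from the minimum at the reactant end of the path. The Gibbs free energy of activation is the electronic barrier plus the changes in zero-point energy and thermal enthalpy, plus the entropy term, which is minus the temperature times the change in entropy. The electronic barrier of this step, 90.9 kcal/mol, becomes 83.0 kcal/mol in free energy: the correction amounts to -7.9 kcal/mol. The entropy term alone comes to -0.4 kcal/mol: a single molecule keeps its translation and nearly all its rotation on the way to the saddle point. 32 of this class's steps give a median correction of -7.0 kcal/mol; their middle four fifths span -8.3 kcal/mol to -5.2 kcal/mol; the step told here lies inside that range. With only the electronic barrier of a further step in hand: take off 7.0 kcal/mol, keep 1.8 kcal/mol as margin; at least four of five counted steps lay inside. Applied here the rule yields 83.9 kcal/mol, the calculation 83.0 kcal/mol; that leaves 0.9 kcal/mol, which is inside the margin. With the geometries unchanged, a better level, ωB97M-V/def2-TZVP, gives this step an electronic barrier of 98.3 kcal/mol.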